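Two reactions for these notes: `c1ccc(O[C@@H:4]2[CH2:5][C:8](c3ccccc3)=[N:2]2)cc1>>c1ccc(O/[CH:4]=[N:2]/[C:8](c2ccccc2)=[CH2:5])cc1` and `FC(F)(F)O[C@H:4]1[CH2:5][C:8](c2ccccc2)=[N:2]1>>FC(F)(F)O/[CH:4]=[N:2]/[C:8](c1ccccc1)=[CH2:5]`. Taken from left to right as drawn, the one reaction is a four-electron ring opening of a 1-azetine and so is the other.

The single change between the two structures is the group on C4: phenoxy in the phenoxy member, trifluoromethoxy in the trifluoromethoxy member. Each left-hand side is a four-membered ring with one nitrogen in it. Going round the ring: C4, which carries the group and one hydrogen, then the methylene carbon C5, then C8, which carries a phenyl ring, then N2, doubly bonded to C8 and singly bonded back to C4. Each right-hand side is an open chain, the ring gone, running from C5 through C8 and N2 to C4. The bond changes are the same for both members. C5-C4 breaks. C5-C8 rises to a double bond, which makes C5 a methylene end on C8. N2-C4 rises to a double bond. C8-N2 drops to a single bond. Both new double bonds lie between atoms already joined on the left-hand side. The changed group is attached through its oxygen directly to C4, and C4 is itself an atom whose bonds change. On the left-hand side, that carbon is a ring atom bonded to C5 and N2. On the right-hand side, it is the end of the chain, holding the group, its hydrogen and the double bond to N2.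

Structures are not part of the comparison: reactants and products are those of B3LYP-D3(BJ)/def2-SVP, and so are the harmonic frequencies; the reaction energies compared come from the single level B3LYP-D3(BJ)/def2-SVP, for the gas phase; reaction energies are ranked with their signs, the more negative being the lower, and not ranked at 1.0 kcal/mol or less apart; a reaction energy is, for both members, the difference between the reactant and the product, each at its lowest located minimum, left-hand side subtracted from right-hand side; the zero-point-corrected energy of a molecule is its electronic energy together with what its harmonic vibrations hold at absolute zero. The phenoxy member has a reaction energy of -8.4 kcal/mol in electronic energy, the trifluoromethoxy member one of -6.8 kcal/mol; the difference comes to 1.6 kcal/mol, and the lower value belongs to the phenoxy member. The reaction energies in the zero-point-corrected energy are -9.2 kcal/mol (the phenoxy member) and -7.7 kcal/mol (the trifluoromethoxy member); the two differ by 1.5 kcal/mol, with the phenoxy member the lower. Run the trifluoromethoxy member's reaction forwards and the phenoxy member's backwards, on paper: the energy of that exchange is the trifluoromethoxy member's reaction energy less the phenoxy member's. The shifts from electronic energy to the zero-point-corrected energy are -0.8 kcal/mol (the phenoxy member) and -0.9 kcal/mol (the trifluoromethoxy member); with its sign, the difference is +1.6 kcal/mol before and +1.5 kcal/mol after the change, 0.1 kcal/mol apart. From 264 reactions of this class 313 pairs were formed and counted: a pair's difference changes by a median of 0.2 kcal/mol, against 0.9 kcal/mol for a reaction energy alone, both as sizes; in eight pairs out of ten the change is 0.3 kcal/mol or less; of 232 pairs with a lower member in electronic energy, that member is still the lower in the zero-point-corrected energy in 228, the other one in none, and the call is too close in 4; this pair was itself counted. Given a further pair from this class, the difference in electronic energy is kept as the estimate in the zero-point-corrected energy, with 0.3 kcal/mol either way covering eight cases out of ten; the ranking is kept in 228 of 232 ranked pairs; single reaction energies are shifted at least twice as much, 0.9 kcal/mol against 0.2 kcal/mol in the median; the accuracy of the harmonic treatment is not what these counts test. Carried over unchanged, this pair's difference would be off by 0.1 kcal/mol, within the 0.3 kcal/mol allowed; the phenoxy member stays the lower member, in electronic energy and in the zero-point-corrected energy.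

How often such an estimate holds was counted on some computed cases of the class; for further cases it may hold less often.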